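On the pyridine ring of `FC(F)(F)c1cccc[n:1]1`, the trifluoromethyl group sits on the carbon right next to the ring nitrogen N1, and the ring carries nothing else. The peracid `CC(C)[C:2](=[O:6])[O:5][OH:9]` has an isopropyl group on its carbonyl carbon C2, and C2 also holds the carbonyl oxygen O6 and the peroxide oxygen O5, which is bonded to O9, with H9 on O9. Drawn out in full, the step is `FC(F)(F)c1cccc[n:1]1.CC(C)[C:2](=[O:6])[O:5][OH:9]>>FC(F)(F)c1cccc[n+:1]1[O-:9].CC(C)[C:2]([OH:6])=[O:5]`. The step drawn here, read from left to right, is an oxidation of a pyridine at nitrogen to its N-oxide by a peracid.

Reading the drawing, two bonds form, N1-O9 and H9-O6, and two break, O9-H9 and O9-O5. On the acid side O5-C2 gains double-bond character and C2-O6 drops to a single bond. On the ring side N1 ends with a formal positive charge and O9 with a formal negative one.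

From these structures alone the forecaster reasoned that the trifluoromethyl group would pull electron density out of the ring and make N1 a poorer nucleophile. It also expected that group to force a less favourable line of attack on the nitrogen. Both effects should lift the barrier above that of a plain pyridine. The forecaster expected O9-O5 to change ahead of N1-O9 because that bond would be the weak one. A nitrogen so deactivated should give a central transition state. The forecaster argued that H9 would move from O9 to O6 only after the saddle point, and that this would give a path in two stages.

Now to the path itself. The level is B3LYP-D3(BJ)/def2-SVP in the gas phase, the energies are given in electronic energy and a barrier is counted from the complex of the two partners, unless something else is named. By bond order is meant the Wiberg bond order in the IAO basis, by charge the IAO charge. Look at N1 and O9, then at O5 and H9. 4% of the way along the stretch of the path in which the bonds change, the electronic energy at B3LYP-D3(BJ)/def2-SVP in the gas phase lies 16.5 kcal/mol above the complex of the two partners; N1-O9 measures 2.18 Å (bond order 0.09), H9-O6 measures 1.72 Å (0.10), O9-H9 measures 0.99 Å (0.73), O9-O5 measures 1.49 Å (0.89).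

Where does the transition state lie? The transition state is reached at 52% of the stretch of the path in which the bonds change. The blind forecast that the transition state would be central does not hold: judged by how far the bond changes have come at the transition state, 35% on average (under 40% early, over 60% late), the transition state is early; the per cent of the stretch says where it lies on the way, which is another measure.

How high is that saddle point? One figure is a barrier of 36.0 kcal/mol at ωB97M-V/def2-TZVP//B3LYP-D3(BJ)/def2-SVP in the gas phase, in electronic energy, above the complex of the two partners. The figure for the path itself is a barrier of 30.3 kcal/mol at B3LYP-D3(BJ)/def2-SVP in the gas phase, in electronic energy, above the complex of the two partners. The blind forecast of 22.0 kcal/mol for the barrier in electronic energy above the complex of the two partners at B3LYP-D3(BJ)/def2-SVP in the gas phase was 8.3 kcal/mol too low.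

Do the bonds change together or one after the other? Along the path O9-H9 lags behind O9-O5. The blind forecast that O9-O5 would change before N1-O9 along the path stays open: the calculation does not settle it. On the shape of the whole path, the forecast that the path would run in two stages does not hold: the path has a single stage.

The atom to watch next is H9, on its way from O9 to O6. 95% of the way along the stretch of the path in which the bonds change, the electronic energy at B3LYP-D3(BJ)/def2-SVP in the gas phase lies 1.9 kcal/mol below the complex of the two partners; N1-O9 measures 1.36 Å (bond order 1.16), H9-O6 measures 1.00 Å (0.69), O9-H9 measures 1.57 Å (0.16), O9-O5 measures 2.30 Å (0.02). The path goes on beyond the point at 95% of that stretch: the energy there is still 17.7 kcal/mol above the minimum at the product end of the path. The whole step has a -19.6 kcal/mol reaction energy at B3LYP-D3(BJ)/def2-SVP in the gas phase, in electronic energy, between the minima at the two ends of the path.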